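Start with what the drawing can vouch for. In `O=C1CC/[N+:3](=[CH:9]/c2ccc(Br)cc2)[N-:7]1`, C9 carries one hydrogen and a bromophenyl group, and a double bond joins it to N3, which bears the formal positive charge. N3 is also bonded to a methylene group of the ring and to N7, which bears the formal negative charge. N7 is bonded to the ring's carbonyl carbon, so the negatively charged nitrogen sits right next to the carbonyl group. The ring of this molecule holds five atoms: two nitrogens, two methylene carbons and the carbonyl carbon. The partner `C[CH:2]=[O:4]` brings a carbonyl group of its own: C2 bears a methyl group and a hydrogen, and it is doubly bonded to O4, which has no other neighbour.

As drawn, the whole step reads `O=C1CC/[N+:3](=[CH:9]/c2ccc(Br)cc2)[N-:7]1.C[CH:2]=[O:4]>>C[C@H:2]1[N:7]2C(=O)CC[N:3]2[C@@H:9](c2ccc(Br)cc2)[O:4]1`. As drawn, from left to right, this step is a 1,3-dipolar cycloaddition of an azomethine imine to a carbonyl group.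

Compare the two sides of the arrow, atom by atom. Two bonds form, C9-O4 and N7-C2. C9-N3 drops to a single bond, and O4-C2 drops to a single bond. C9 retains its bromophenyl group and C2 its methyl group. O4 has two carbon neighbours in the product, C2 and C9. The drawing shows the two ends and stops there; the path between them has to come from the calculation.

Energies are given in electronic energy at B3LYP-D3(BJ)/def2-SVP in the gas phase and a barrier is counted from the complex of the two partners, unless something else is named. By bond order is meant the Wiberg bond order in the IAO basis.

With those terms settled, the atoms themselves come under scrutiny. How far apart do C9 and O4 stand, and N7 and C2, at the opening of the stretch in which the bonds change? 2% into the stretch of the path in which the bonds change, the electronic energy at B3LYP-D3(BJ)/def2-SVP in the gas phase stands at 6.1 kcal/mol above the complex of the two partners; C9-O4 is 2.56 Å long (bond order 0.04), N7-C2 is 2.47 Å long (0.09).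

A sceptic wants the saddle point pinned down next. Where does the transition state lie? The transition state is reached at 56% of the stretch of the path in which the bonds change. Its shape is exo. How high does it stand? The calculation gives an 18.5 kcal/mol barrier in electronic energy above the complex of the two partners at B3LYP-D3(BJ)/def2-SVP in the gas phase. Beside it stands a 16.2 kcal/mol barrier in electronic energy above the complex of the two partners at ωB97M-V/def2-TZVP//B3LYP-D3(BJ)/def2-SVP in the gas phase.

A place in per cent is one thing, and a label for it is another. By what measure is such a transition state called early or late? Early or late is judged here by the bond orders: on average the two forming bonds have come 44% of their way at the transition state (early under 40%, late over 60%), which makes it central; the place on the way, in per cent of the stretch, is a second measure. Along the path the bonds change in one stage.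

One more check on the two new bonds remains. What has become of C9-O4 and N7-C2 near the close of the stretch? 99% into the stretch of the path in which the bonds change, the electronic energy at B3LYP-D3(BJ)/def2-SVP in the gas phase stands at 1.3 kcal/mol below the complex of the two partners; C9-O4 is 1.45 Å long (bond order 0.89), N7-C2 is 1.52 Å long (0.90). At 99% of that stretch the path is not yet at its end: the energy there lies 5.6 kcal/mol above the minimum at the product end of the path. The calculation finds a reaction energy that comes to -6.9 kcal/mol in electronic energy between the minima at the two ends of the path at B3LYP-D3(BJ)/def2-SVP in the gas phase. This step's reaction energy is better taken from ωB97M-V/def2-TZVP, which on the same geometries gives -14.8 kcal/mol.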